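Look at what you are given: `CC[C:7]#[N+:3][N-:1]C.CCO[C:6](C)=[CH2:2]>>CCO[C@:6]1(C)[N:1](C)[N:3]=[C:7](CC)[CH2:2]1`. What sits on the reacting atoms? In the left-hand molecule, an ethyl group sits on C7, and C7 is drawn with a triple bond to N3, which bears the formal plus charge. Next to N3 stands N1, with the formal minus charge and a methyl group. In the right-hand molecule, C6 carries an ethoxy group and a methyl group, and C2, at the other end of the double bond, is a methylene end.

As drawn, from left to right, this step is a 1,3-dipolar cycloaddition of a nitrile imine to an alkene.

Which bonds does the product demand? Two bonds form, C7-C2 and N1-C6, C7-N3 drops to a double bond, and C2-C6 drops to a single bond. At the saddle point the reacting atoms form a ring of five atoms: C7, C2, C6, N1 and N3.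

That saddle point and the minima on both sides were optimised at B3LYP-D3(BJ)/def2-SVP. Every other level you meet today is a single point on those geometries. So what are your open questions? How high is the barrier, and how far does that number differ from level to level? What separates the two sides of the reaction in energy?

One convention for all the numbers ahead: what follows is electronic energy at B3LYP-D3(BJ)/def2-SVP in the gas phase, with each barrier counted from the separated molecules, wherever nothing else is named.

What does each single point do to the barrier? Take the two levels that share a functional, one basis set and then the other. Set against B3LYP-D3(BJ)/def2-SVP, M06-2X/6-311+G(d,p)//B3LYP-D3(BJ)/def2-SVP raises the barrier, counted from the separated molecules, by 4.0 kcal/mol; both barriers are in electronic energy in the gas phase. Set against B3LYP-D3(BJ)/def2-SVP, M06-2X/def2-TZVP//B3LYP-D3(BJ)/def2-SVP raises the barrier, counted from the separated molecules, by 6.3 kcal/mol; both barriers are in electronic energy in the gas phase.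

Now you change the functional. Set against B3LYP-D3(BJ)/def2-SVP, PBE0-D3(BJ)/def2-SVP//B3LYP-D3(BJ)/def2-SVP moves the barrier, counted from the separated molecules, by 0.1 kcal/mol: the two values count as about the same; both barriers are in electronic energy in the gas phase.

One functional remains. Set against B3LYP-D3(BJ)/def2-SVP, ωB97X-D/def2-TZVP//B3LYP-D3(BJ)/def2-SVP raises the barrier, counted from the separated molecules, by 5.7 kcal/mol; both barriers are in electronic energy in the gas phase.

And the barriers themselves, in the same order of levels? The barrier in electronic energy above the separated molecules in the gas phase, always with the saddle point and the minima on both sides as optimised at B3LYP-D3(BJ)/def2-SVP, comes to 3.9 kcal/mol at B3LYP-D3(BJ)/def2-SVP, 7.9 kcal/mol at M06-2X/6-311+G(d,p), 10.2 kcal/mol at M06-2X/def2-TZVP, 4.0 kcal/mol at PBE0-D3(BJ)/def2-SVP and 9.6 kcal/mol at ωB97X-D/def2-TZVP.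

Now turn to the two ends of the path, and keep the same order. The geometry's own level gives a -63.3 kcal/mol reaction energy between the separate, relaxed molecules of the two sides, in electronic energy at B3LYP-D3(BJ)/def2-SVP in the gas phase. Next you have a -67.6 kcal/mol reaction energy between the separate, relaxed molecules of the two sides, in electronic energy at M06-2X/6-311+G(d,p)//B3LYP-D3(BJ)/def2-SVP in the gas phase. Then comes a -64.0 kcal/mol reaction energy between the separate, relaxed molecules of the two sides, in electronic energy at M06-2X/def2-TZVP//B3LYP-D3(BJ)/def2-SVP in the gas phase. The change of functional brings a -72.3 kcal/mol reaction energy between the separate, relaxed molecules of the two sides, in electronic energy at PBE0-D3(BJ)/def2-SVP//B3LYP-D3(BJ)/def2-SVP in the gas phase. The remaining functional closes the series with a -65.3 kcal/mol reaction energy between the separate, relaxed molecules of the two sides, in electronic energy at ωB97X-D/def2-TZVP//B3LYP-D3(BJ)/def2-SVP in the gas phase.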